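`O[CH:4]=[O:2].CC(C)[CH3:8]`

Notes to self on this one, starting from the drawing. C4 belongs to formic acid `[O:2]=[CH:4]O`: it carries one hydrogen, a hydroxyl group and the doubly bonded O2. C8 is one of the three equivalent methyl carbons of isobutane `CC(C)[CH3:8]`, and H8 is one of the three hydrogens on it. The neighbour of C8 is the central methine carbon, which carries the two remaining methyl groups and its own hydrogen. Here is the reaction as drawn: `O[CH:4]=[O:2].CC(C)[CH3:8]>>CC(C)[CH2:8][CH:4](O)[OH:2]`. What is called its class here: steps of two public data sets, computed anew, whose bonds form, break and change in order between the same elements and in the same pattern as this one's.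

Two neutral molecules go in and one neutral molecule comes out, and every atom of both partners stays in it. Two bonds form, C4-C8 and O2-H8, and one breaks, C8-H8. C4-O2 drops to a single bond. H8 passes from carbon to oxygen in the same step that joins the two carbon skeletons. At the saddle point the reacting atoms C4, C8, H8 and O2 form a ring of four atoms. The hydroxyl group and the hydrogen on C4 are bystanders: none of their bonds is on the list of changes. The same goes for the other two hydrogens on C8 and for the whole isopropyl part of isobutane. What is new in the product `CC(C)[CH2:8][CH:4](O)[OH:2]` is this: C4 bears four neighbours, namely its hydrogen, C8 and two hydroxyl groups, one of them made of O2 and H8, and C8 is a methylene carbon standing between C4 and the methine carbon.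

Gas phase, electronic energies, barriers from the separated molecules; the geometries come from B3LYP-D3(BJ)/def2-SVP. 82.5 kcal/mol at B3LYP/def2-SVP, 78.0 kcal/mol at B3LYP-D3(BJ)/def2-SVP: this step's barrier moves by -4.5 kcal/mol between the two. Its class, 89 steps computed alike, has a median of -4.8 kcal/mol for that change, with eight of ten from -6.6 kcal/mol to -3.8 kcal/mol: this step lies inside that span. For a next step of this class computed alike: add the class's median to the barrier at B3LYP/def2-SVP and allow for 1.8 kcal/mol: in eight of ten or more of these steps the sum lay that near the barrier at B3LYP-D3(BJ)/def2-SVP. For this step the sum is 77.7 kcal/mol and the barrier at B3LYP-D3(BJ)/def2-SVP 78.0 kcal/mol: 0.3 kcal/mol apart, within the allowance; without the median added the miss is 4.5 kcal/mol; this step is one of the 89 steps counted.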